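Student: In this fragmentation, which bonds change, and what do the atoms and bonds look like along the way?

Tutor: Let us begin with the bonds, read straight off the drawing of the whole reaction: `[H]/N=[C:4](/[OH:7])[CH:1](C)/[CH:9]=[N:6]/[H]>>C/[CH:1]=[CH:9]\[NH2:6].N=[C:4]=[O:7]`. The reactant is a short chain. In its middle stands C1, a carbon that carries a methyl group and one hydrogen. On one side C1 is bonded to C4, the carbon of a group in which C4 holds the hydroxyl oxygen O7 and is doubly bonded to an unlabelled nitrogen. On the other side C1 is bonded to C9, which is doubly bonded to the imine nitrogen N6. The hydroxyl hydrogen is H7. On the product side the former H7 stands on N6, so N6-H7 forms and H7-O7 breaks. C4 and C1 end up in different molecules, so C1-C4 breaks. C4-O7 rises to a double bond, C9-C1 rises to a double bond, and N6-C9 drops to a single bond. The six named atoms make up the ring of six atoms at the transition state. The products are an enamine, `C/[CH:1]=[CH:9]\[NH2:6]`, and a small cumulated fragment, `N=[C:4]=[O:7]`.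

A word on where the path stops: at the product end of the path the product molecules lie side by side in one complex.

What charge does each labelled atom carry at the three places?

Atom by atom, the IAO charge, at B3LYP-D3(BJ)/def2-SVP, in e at the reactant end of the path, then at the transition state, then at the product end: H7 0.33, 0.29, 0.26; O7 -0.47, -0.52, -0.37; C4 0.35, 0.39, 0.49; C1 -0.17, -0.20, -0.25; C9 0.08, 0.10, -0.02; N6 -0.40, -0.37, -0.47.

How far have these values travelled by the saddle point? In the calculation, no labelled atom's charge moves by as much as 0.10 e on the way to the transition state. That covers the hydrogen H7 in flight, the two atoms O7 and N6 between which it passes, and the three carbons of the chain. As for the timing, most of the shift in charge on the named atoms comes after the transition state.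

Now the bonds. How is each of the six changing bonds placed at the same three places?

Reactant end of the path, transition state, product end: in that order, the Wiberg orders (IAO basis, at B3LYP-D3(BJ)/def2-SVP) of the bonds that change: N6-H7 0.14, 0.73, 0.91; H7-O7 0.73, 0.16, 0.00; C1-C4 0.95, 0.64, 0.01; C4-O7 1.12, 1.48, 1.87; C9-C1 1.00, 1.23, 1.73; N6-C9 1.96, 1.53, 1.19.

Three of them form or break outright: the two bonds to H7 and the carbon-carbon bond that joins the chain's central carbon to the hydroxyl-bearing carbon. Which of the three has gone furthest at the saddle point? The computed orders say that of the bonds that form or break, H7-O7, which breaks, has come furthest at the transition state, 79% of its change in bond order, and C1-C4, which breaks, least, 33%. H7-O7 is the hydroxyl bond of the drawing. C1-C4 is the link between the two product fragments. How evenly do the three proceed? By one measure, the synchronicity at the transition state is 0.76: it is counted only over the bonds that form or break (N6-H7, H7-O7 and C1-C4), not over those that only change their order, and 1 would mean that all of them have gone through the same share of their change in bond order.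

How high is the climb to this ring of six atoms? The calculation gives a 24.3 kcal/mol barrier in electronic energy above the minimum at the reactant end of the path at ωB97M-V/def2-TZVP//B3LYP-D3(BJ)/def2-SVP in the gas phase.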